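`[CH2:4]1[CH2:7][CH:1]([CH2:5][CH2:6][N:2]1C(=O)OC(C)(C)C)[CH2:3]n1c(Cc2ccc(OC)cc2)nc2cc(C)ccc21`

The ring C5-C6-N2-C4-C7-C1 is the part that moves, and here it sits in the whole molecule: `[CH2:4]1[CH2:7][CH:1]([CH2:5][CH2:6][N:2]1C(=O)OC(C)(C)C)[CH2:3]n1c(Cc2ccc(OC)cc2)nc2cc(C)ccc21`

What happens here is a piperidine ring passing out of its chair. N2 carries a tert-butyl carbamate, and C1 carries C3, a methylene tying the ring to a benzimidazole nitrogen. That benzimidazole holds a methyl group on its benzo ring and a methoxybenzyl arm on the carbon flanked by its ring nitrogens. The neural network potential OrbMol v2 produced energies and geometries.

The forecaster started from cyclohexane as the parent, with its barrier through a flattened ring and its twist-boat lying above the chair. The carbamate at N2 looked almost planar, with its lone pair delocalised into the carbonyl; this flattened that end of the ring, softened the torsions about the bonds from N2 to C4 and C6, and already resembled part of the transition region, so both barrier and twist-boat energy were pulled slightly down. Strain between the carbamate and the hydrogens on C4 and C6 seemed a small penalty, as the carbamate plane did not need to rotate. C3 could stay pseudo-equatorial in a well-chosen twist-boat, adding little, while the benzimidazole could swing away and the methoxybenzyl arm and tert-butyl group stayed spectators. Crowding near C1 at the flattened stage might add a little to the barrier, and relaxation of the outer groups might shave the end energy. The forecaster therefore committed to a barrier a little below the parent value and a twist-boat somewhat less far above the chair than in cyclohexane.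

The potential mimics ωB97M-V with def2-TZVPD. From the chair the ring passes to a twist-boat. C3 on C1 is equatorial in the starting chair. Read N2 first, then the ring as a whole. At the transition state the sum of the three bond angles at N2 comes to 360°; it is about 360° in the chair and about 360° in the twist-boat. The total pucker of the ring is 0.56 Å in the chair, 0.55 Å at the transition state and 0.75 Å in the twist-boat. The zero is the starting minimum, with gas-phase electronic energy. The climb out of the chair takes a barrier of 8.0 kcal/mol. The path was traced from one starting conformer. For the barrier the forecast stood at 9.5 kcal/mol, 1.5 kcal/mol too high. The second minimum sits 2.3 kcal/mol above the first. The twist-boat then faces a barrier of 5.7 kcal/mol for the way back. The guess of 4.5 kcal/mol for the end minus the start turned out 2.2 kcal/mol too high. The step stops short of the opposite chair, which was not computed.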